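`CO[C:8](=[CH2:4])[O:2][CH2:5][C:7](c1ccncc1)=[CH2:6]`

What happens to this rearrangement when the 4-pyridyl group on C7 is swapped for a cyclopropyl group?

Start with what the drawing shows. The 4-pyridyl member runs as `CO[C:8](=[CH2:4])[O:2][CH2:5][C:7](c1ccncc1)=[CH2:6]>>CO[C:8]([CH2:4][CH2:6][C:7](c1ccncc1)=[CH2:5])=[O:2]`, and the cyclopropyl member runs as `CO[C:8](=[CH2:4])[O:2][CH2:5][C:7](C1CC1)=[CH2:6]>>CO[C:8]([CH2:4][CH2:6][C:7](C1CC1)=[CH2:5])=[O:2]`. In both, C8 carries a methoxy group, the methylene end C4 and O2. O2 is joined to the methylene C5, and C5 is joined to C7, which holds a double bond to the methylene end C6. C4-C6 forms and O2-C5 breaks. Meanwhile C8-O2 and C5-C7 each rise to a double bond, while C4-C8 and C7-C6 each drop to a single bond. The one group that differs sits on C7, next to C5 and C6. Neither C4-C6 nor O2-C5 touches C7 itself.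

From these structures the forecaster reasoned that the 4-pyridyl ring should pull electron density from C6 and make it a readier target for C4. The cyclopropyl ring would be a mild donor and would do nothing to activate C6 toward attack. The forecaster concluded that the electronic difference should dominate; it expected the 4-pyridyl member to have the lower barrier, and it guessed a size for the gap.

Here the level is ωB97M-V/def2-TZVP//B3LYP-D3(BJ)/def2-SVP in the gas phase, energies are told in electronic energy and a barrier is measured from the reactant at its lowest located minimum, save where something else is named. For the ordering of the two members, the blind forecast that the 4-pyridyl member would have the lower barrier holds: the barrier in electronic energy above the reactant at its lowest located minimum at ωB97M-V/def2-TZVP//B3LYP-D3(BJ)/def2-SVP in the gas phase for the 4-pyridyl member, 25.9 kcal/mol, is lower than that for the cyclopropyl member, 28.0 kcal/mol. The blind forecast of 3.0 kcal/mol for the gap by which the 4-pyridyl member would lie below the other, both barriers taken in electronic energy above the reactant at its lowest located minimum at ωB97M-V/def2-TZVP//B3LYP-D3(BJ)/def2-SVP in the gas phase, came out 0.9 kcal/mol too large, which counts as a hit. Read from one member to the other, the barrier in electronic energy above the reactant at its lowest located minimum at ωB97M-V/def2-TZVP//B3LYP-D3(BJ)/def2-SVP in the gas phase of the cyclopropyl member lies 2.1 kcal/mol above that of the 4-pyridyl member.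

Now let us look inside each transition state. In both members the six reacting atoms form a ring, and its shape is a boat. For the bonds themselves, the bond orders are of Wiberg's kind, in the IAO basis and the charges are IAO charges, at B3LYP-D3(BJ)/def2-SVP.

C5 stands right beside C7, and the bond to ask about there is O2-C5. O2-C5 stands at 44% of its change in bond order at the transition state of the 4-pyridyl member, and O2-C5 stands at 49% of its change in bond order at the transition state of the cyclopropyl member. O2-C5 is further along than C4-C6 at the transition state of the cyclopropyl member.

C6 is the other neighbour of C7, and it carries the forming bond C4-C6. The two members are about the same in the share of its change in bond order that C4-C6 has made, the charge on C4, the charge on O2, the charge on C5 and the charge on C6, all at the transition state. As for the position on the path, the transition state is early in both members.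

Each step ends in an ester, `C=C(CCC(=O)OC)c1ccncc1` in one member and `C=C(CCC(=O)OC)C1CC1` in the other. For these end points, the reaction energy in electronic energy between the reactant and the product, each at its lowest located minimum at ωB97M-V/def2-TZVP//B3LYP-D3(BJ)/def2-SVP in the gas phase for the 4-pyridyl member, -37.2 kcal/mol, and that for the cyclopropyl member, -36.2 kcal/mol, are about the same.

One pair of barriers remains: the barrier in electronic energy above the reactant at its lowest located minimum at B3LYP-D3(BJ)/def2-SVP in the gas phase for the 4-pyridyl member, 21.3 kcal/mol, and that for the cyclopropyl member, 22.2 kcal/mol, are about the same.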